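In `[CH:9]#[N+:5][CH2-:2].COc1ccc(C[C:4]#[CH:7])cc1>>COc1ccc(C[C:4]2=[CH:7][CH2:2][N:5]=[CH:9]2)cc1`, the one group beyond hydrogen on any reacting atom stands on C4: a methylene linking it to a benzene ring that carries a methoxy group para to that link. As drawn, from left to right, this step is a 1,3-dipolar cycloaddition of a nitrile ylide to an alkyne. The ylide `[CH:9]#[N+:5][CH2-:2]` is a chain of three heavy atoms, C9, N5 and C2, with N5 in the middle. C9 bears one hydrogen and is joined by a triple bond to N5, which carries the formal positive charge and bears no hydrogen. C2 is a methylene end, bonded to N5 by a single bond, and it carries the formal negative charge. The alkyne `COc1ccc(C[C:4]#[CH:7])cc1` is terminal: C7 bears one hydrogen, and C4, its partner in the triple bond, bears the substituted methylene. The benzene ring stands one carbon away from C4. None of its atoms is labelled, and it passes unchanged into the product, as do the methoxy group and the linking methylene. Two bonds form, each from an end of the ylide to a carbon of the alkyne: C9-C4 joins the hydrogen-bearing end to the substituted alkyne carbon, and C2-C7 joins the methylene end to the terminal alkyne carbon. C4-C7 drops to a double bond. The product `COc1ccc(C[C:4]2=[CH:7][CH2:2][N:5]=[CH:9]2)cc1` holds a new five-membered ring of C4, C7, C2, N5 and C9, with one carbon-carbon double bond and one carbon-nitrogen double bond. In it C4 keeps its substituted methylene, C7 and C9 keep one hydrogen each, C2 remains a methylene, now bonded to C7, and no atom bears a formal charge. In this class two molecules meet at the saddle point; level, geometries and harmonic frequencies: B3LYP-D3(BJ)/def2-SVP, gas phase; both barriers count from the separated molecules. Added here is the change in zero-point energy, the energy that a molecule's vibrations keep even at absolute zero. 6.1 kcal/mol in electronic energy, 7.2 kcal/mol with zero-point energy: a correction of +1.1 kcal/mol. In the 31 reactions counted for this class the median correction is +0.7 kcal/mol, four in five from +0.4 kcal/mol to +1.1 kcal/mol. Adding 0.7 kcal/mol to the electronic barrier of each of these reactions gave the one with zero-point energy to within 0.4 kcal/mol in at least four cases in five: the margin to keep. 6.1 kcal/mol plus 0.7 kcal/mol makes 6.8 kcal/mol; computed: 7.2 kcal/mol; the gap, 0.4 kcal/mol, lies inside the margin.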